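`F[B-:3](F)([CH2:2][CH:1]=[CH2:7])[N+:4](CC1CCC1)=[CH2:9]`

The ring of six atoms in which the bonds change runs B3, N4, C9, C7, C1, C2 and back to B3, in the step `F[B-:3](F)([CH2:2][CH:1]=[CH2:7])[N+:4](CC1CCC1)=[CH2:9]>>F[B:3](F)[N:4](CC1CCC1)[CH2:9][CH2:7][CH:1]=[CH2:2]`. As drawn, from left to right, this step is a transfer of the allyl group from boron to the imine carbon within the adduct of an allylborane with an imine, over a ring of six, giving an aminoborane.

On the left stands a single molecule, neutral overall, with two formal charges: B3 carries the minus and N4 the plus. B3 is a boron bearing two fluorines, and it holds the allyl group through C2, a methylene carbon. Within that allyl group, C1 and C7 share the double bond, with C7 as the methylene end. N4 is double-bonded to C9, which is also a methylene end. N4 carries a cyclobutylmethyl group as well, whose ring of four carbons lies outside the six atoms named above.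

On the right stands a single molecule again, now with no formal charges on any atom. The new bond is C7-C9, a carbon-carbon single bond that joins the end of the allyl group to the imine carbon. C2-B3 breaks, and B3 is three-coordinate on the product side. C1-C2 rises to a double bond, while C7-C1 drops to a single bond. N4-C9 drops to a single bond as well. From N4, the chain on the product side reads C9, C7, C1, C2: four carbons ending in a double bond, with C2 as the methylene end.

The level is B3LYP-D3(BJ)/def2-SVP in the gas phase, for geometries and harmonic frequencies too; the two reaction energies told here are taken between the reactant and the product, each at its lowest located minimum, as the product side's energy less the reactant side's; in this class one molecule becomes another; each species counts as an ideal gas at 1 atm, 298.15 K; what is called the entropy term is minus the temperature times the change of entropy: plus where entropy is lost, minus where it is gained. This step has an electronic reaction energy of -24.2 kcal/mol; in free energy it stands at -23.0 kcal/mol: a correction of +1.2 kcal/mol. The correction splits into +1.7 kcal/mol from zero-point energy and thermal enthalpy and -0.5 kcal/mol from the entropy term. Class aside, over 17,607 computed steps in which one molecule becomes another, none larger than 26 non-hydrogen atoms, the corrections centre on a median of +0.1 kcal/mol, with four in five between -1.6 kcal/mol and +3.1 kcal/mol; for any such step of a class not counted here the rule by the count of molecules lets the electronic reaction energy stand as the estimate; margin 3.0 kcal/mol. For the 192 steps counted in this class alone the correction has a median of +1.5 kcal/mol and spans +0.5 kcal/mol to +2.6 kcal/mol in four cases of five; this step's own correction lies inside that range. The class's own rule puts the reaction energy in free energy of a further step of the class at its electronic reaction energy plus 1.5 kcal/mol, margin 1.1 kcal/mol (how far that range reaches from its median: at least four in five of the counted steps stay within that margin); such a margin covers the correction alone and says nothing of how accurate either reaction energy is; the class's margin, 1.1 kcal/mol, is more than half of its median correction's 1.5 kcal/mol: the class's rule tells the sign of the correction rather than its size. On this step the rule by the count of molecules adds nothing: -24.2 kcal/mol against -23.0 kcal/mol computed, 1.2 kcal/mol apart, inside the count's margin of 3.0 kcal/mol. The class's rule yields -24.2 kcal/mol plus 1.5 kcal/mol, that is -22.7 kcal/mol, and leaves 0.3 kcal/mol to the computed -23.0 kcal/mol: inside the class's margin of 1.1 kcal/mol; the nearer estimate is the class's.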